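`CC[C:6]#[N+:5][CH2-:2].C[Si](C)(C)[C:4]#[CH:7]`

Look at what is drawn, and start with the groups. C6 carries an ethyl group and sits in a triple bond to N5, which holds the formal positive charge. N5 is bonded to C2, a methylene end with the formal negative charge. You have a chain of three heavy atoms there, with C6 and C2 at its two ends. The other partner is an alkyne. C4 carries the trimethylsilyl group, and C7, its neighbour across the triple bond, carries one hydrogen. Neither partner has a ring. Here is the step in full: `CC[C:6]#[N+:5][CH2-:2].C[Si](C)(C)[C:4]#[CH:7]>>CC[C:6]1=[N:5][CH2:2][C:4]([Si](C)(C)C)=[CH:7]1`.

The step drawn here, read from left to right, is a 1,3-dipolar cycloaddition of a nitrile ylide to an alkyne.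

Now read the bonds off the two sides. Two bonds form: C6-C7 and C2-C4. Trace it yourself: the carbon with the ethyl group ends up joined to the carbon with the hydrogen, and the methylene carbon ends up joined to the carbon with the silyl group. Walk around the new ring by its labels: C6, N5, C2, C4, C7, and back to C6. The product as drawn holds a five-membered ring with one nitrogen and two double bonds. The ethyl group stays on C6, and the trimethylsilyl group stays on C4. In the drawing, C7-C4 and C6-N5 each go from a triple bond to a double bond, and N5 carries no formal charge in the product. No bond breaks in the drawing.

The drawing leaves the energies open, so now you turn to the calculation. For all that comes, here the level is B3LYP-D3(BJ)/def2-SVP in the gas phase, energies are told in electronic energy and a barrier is measured from the complex of the two partners, save where something else is named. For the bonds, the charges are IAO charges and the bond orders are of Wiberg's kind, in the IAO basis.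

Now take the path from the reactant end. Put your finger on C6 and C7, then on C2 and C4. 25% into the stretch of the path in which the bonds change, the electronic energy at B3LYP-D3(BJ)/def2-SVP in the gas phase stands at 6.5 kcal/mol above the complex of the two partners; C6-C7 is 2.43 Å long (bond order 0.18), C2-C4 is 2.77 Å long (0.13).

Where does the transition state lie? 31% of the stretch of the path in which the bonds change lies before the transition state. Is that early or late? Early or late is judged here by the bond orders: on average the two forming bonds have come 18% of their way at the transition state (early under 40%, late over 60%), which makes it early; the place on the way, in per cent of the stretch, is a second measure. And how high is the barrier? The calculation gives a 6.7 kcal/mol barrier at B3LYP-D3(BJ)/def2-SVP in the gas phase, in electronic energy, above the complex of the two partners. Beside it stands an 8.8 kcal/mol barrier at ωB97M-V/def2-TZVP//B3LYP-D3(BJ)/def2-SVP in the gas phase, in electronic energy, above the complex of the two partners. The path has a single stage.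

Now go back to C6 and C7, and to C2 and C4. 100% into the stretch of the path in which the bonds change, the electronic energy at B3LYP-D3(BJ)/def2-SVP in the gas phase stands at 65.0 kcal/mol below the complex of the two partners; C6-C7 is 1.58 Å long (bond order 1.03), C2-C4 is 1.63 Å long (0.96). From the point at 100% of that stretch the energy has 19.1 kcal/mol yet to fall to the minimum at the product end of the path. The whole step comes out with a reaction energy of -84.1 kcal/mol at B3LYP-D3(BJ)/def2-SVP in the gas phase, in electronic energy, between the minima at the two ends of the path.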